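The question is how high the barrier of the step `[CH:2]#[N+:4][NH-:7].C[C:8](C)=[CH2:1]>>C[C:8]1(C)[NH:7][N:4]=[CH:2][CH2:1]1` stands in each of two kinds of calculation on one set of geometries, and what that says for a next step of its class.

Two methyl groups sit on C8 of the alkene `[CH2:1]=[C:8](C)C`, and its neighbour C1 is a methylene end bearing two hydrogens. In the partner `[CH:2]#[N+:4][NH-:7]`, the carbon end C2 bears one hydrogen, and the nitrogen end N7 bears one hydrogen as well. The step drawn here, read from left to right, is a 1,3-dipolar cycloaddition of a nitrile imine to an alkene.

The partner is drawn as a chain of three heavy atoms. C2 is joined to the central atom N4 by a triple bond, and N4 is joined to N7 by a single bond. N4 carries a formal positive charge and N7 a formal negative charge, on neighbouring atoms, and the molecule as a whole is neutral. In the alkene, C1 and C8 are joined by a double bond, and C8 bears no hydrogen.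

As drawn, C2 pairs with the methylene end and N7 pairs with the carbon that holds the methyl groups. Two bonds form: C2-C1 and N7-C8. C2-N4 drops to a double bond, and C1-C8 drops to a single bond. At the saddle point, the reacting atoms form a ring of five atoms.

The product `C[C:8]1(C)[CH2:1][CH:2]=[N:4][NH:7]1` is a five-membered ring with no formal charges. Its new features are the two ring bonds to the former alkene carbons, with the hydrogen still on N7 and both methyl groups still on C8.

Counted from the separated molecules: electronic energies, gas phase, geometries from B3LYP-D3(BJ)/def2-SVP throughout. Between M06-2X/def2-TZVP and ωB97M-V/def2-TZVP this step's barrier moves by -1.2 kcal/mol: from 10.8 kcal/mol to 9.6 kcal/mol. Its class, 173 steps computed alike, has a median of -1.2 kcal/mol for that change, with eight of ten from -1.7 kcal/mol to -0.7 kcal/mol: this step lies inside that span. Add the class's median to a barrier at M06-2X/def2-TZVP: in eight of ten or more of these steps the sum lay within 0.5 kcal/mol of the barrier at ωB97M-V/def2-TZVP; on a next step of the class allow for as much. Held against this step: the sum, 9.6 kcal/mol, lies 0.0 kcal/mol from the barrier at ωB97M-V/def2-TZVP, 9.6 kcal/mol: inside the allowance.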